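Notes to self on what "the barrier" of this cycloaddition means. Start with the drawing: `Br[C:8]([CH:3]=[CH2:2])=[CH2:7].COC(=O)[CH:1]=[O:6]>>COC(=O)[C@@H:1]1[CH2:7][C:8](Br)=[CH:3][CH2:2][O:6]1`. The diene `[CH2:2]=[CH:3][C:8](=[CH2:7])Br` carries bromine on C8, an inner carbon, and both of its ends, C7 and C2, are plain methylene groups. In `COC(=O)[CH:1]=[O:6]` the aldehyde carbon C1 sits directly next to a methyl ester group, and O6 is the aldehyde oxygen. C7-C1 forms and C2-O6 forms, so a six-membered ring with one oxygen closes, and bromine stays on C8 in `COC(=O)[C@@H]1CC(Br)=CCO1`. The saddle point is exo, with the reacting atoms in a ring of six.

The forecaster reasoned that the ester should turn a reluctant carbonyl into a usable partner. It expected the climb to lie above that of an all-carbon case, since a strong carbonyl double bond would have to be given up and bromine should help the diene only weakly. For the reaction energy the forecaster argued that trading two pi bonds for two sigma bonds should release energy, but that losing the strong carbonyl pi bond and the conjugation between the two carbonyls should trim the release.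

Convention before any number: energies are given in electronic energy at ωB97M-V/def2-TZVP//B3LYP-D3(BJ)/def2-SVP in the gas phase, unless something else is named, and a barrier is counted from the separated molecules. For the saddle point the calculation finds an 18.5 kcal/mol barrier in electronic energy above the separated molecules at ωB97M-V/def2-TZVP//B3LYP-D3(BJ)/def2-SVP in the gas phase. On the height of that climb: the blind forecast of 25.0 kcal/mol for the barrier in electronic energy above the separated molecules at ωB97M-V/def2-TZVP//B3LYP-D3(BJ)/def2-SVP in the gas phase came out 6.5 kcal/mol too high. The blind forecast of -19.0 kcal/mol for the reaction energy in electronic energy between the separate, relaxed molecules of the two sides at ωB97M-V/def2-TZVP//B3LYP-D3(BJ)/def2-SVP in the gas phase came out 14.7 kcal/mol too high.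

Now the kind of energy. With vibrations in the ground state included, going from electronic energy to electronic energy with zero-point energy at B3LYP-D3(BJ)/def2-SVP in the gas phase raises the barrier, counted from the separated molecules, by 2.0 kcal/mol. Next, going from electronic energy to enthalpy at B3LYP-D3(BJ)/def2-SVP in the gas phase raises the barrier, counted from the separated molecules, by 1.1 kcal/mol. For the harmonic free energy, going from electronic energy to free energy (harmonic, 1 atm) at B3LYP-D3(BJ)/def2-SVP in the gas phase raises the barrier, counted from the separated molecules, by 15.2 kcal/mol. The Grimme treatment lets each vibration's entropy lie between that of a harmonic oscillator and that of a free rotor, closer to the rotor the softer the vibration, while zero-point energy and enthalpy stay harmonic. With that treatment and the other standard state the same saddle point stands at a 32.6 kcal/mol barrier in free energy (low modes after Grimme, 1 M) above the separated molecules at ωB97M-V/def2-TZVP//B3LYP-D3(BJ)/def2-SVP in the gas phase.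

Last, the starting point of the count. The two partners form a complex, and from there the calculation has a 21.0 kcal/mol barrier in electronic energy above the complex of the two partners at ωB97M-V/def2-TZVP//B3LYP-D3(BJ)/def2-SVP in the gas phase.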